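In `COC(OC)[C:7]1=[CH:4][CH2:9][S:5](=O)(=O)[CH2:2]1>>COC(OC)[C:7]([CH:4]=[CH2:9])=[CH2:2].O=[S:5]=O`, C9-S5 and C2-S5 break, and C9-C4 and C7-C2 each rise to a double bond. The step drawn here, read from left to right, is a cheletropic loss of sulfur dioxide from a 3-sulfolene to a diene.

The reactant `COC(OC)[C:7]1=[CH:4][CH2:9][S:5](=O)(=O)[CH2:2]1` holds a five-membered ring of four carbons and one sulfur. Going round the ring, the atoms are C7, C4, C9, S5 and C2, and C2 is bonded back to C7. S5 carries two oxo oxygens, and its two ring bonds run to the methylene carbons C9 and C2. The one carbon-carbon double bond of the ring lies between C7 and C4. C4 bears one hydrogen. C7 bears no hydrogen; its substituent outside the ring is a carbon that holds one hydrogen and two methoxy groups. That substituent stands on the ring carbon bonded to C2, and none of its bonds is among those that change. The two methylene carbons are not alike as drawn: C2 is attached to the substituted carbon C7, and C9 is attached to C4, which bears the hydrogen. The two bonds to S5 that break are therefore two distinct bonds of an unsymmetrical ring.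

C4-C7 drops to a single bond. S5 departs with both of its oxygens as the separate molecule `O=S=O`. The ring is gone, and the other product is the open-chain diene `[CH2:9]=[CH:4][C:7](=[CH2:2])C(OC)OC`, with methylene ends at C2 and C9 and the substituent still on C7.

Counted from the reactant at its lowest located minimum; in this class one molecule passes through the saddle point; all at B3LYP-D3(BJ)/def2-SVP in the gas phase, the geometries and harmonic frequencies too. Vibrations keep half a quantum each even at absolute zero: the zero-point energy; its change on the way to the saddle point goes into the barrier. A correction of -2.1 kcal/mol leads from 20.1 kcal/mol in electronic energy to 18.0 kcal/mol with zero-point energy. Over 488 counted reactions of the class: a median of -2.0 kcal/mol, -2.2 kcal/mol to -1.7 kcal/mol for four in five. A margin of 0.3 kcal/mol around the electronic barrier less 2.0 kcal/mol took in at least four in five of these reactions: keep it for a further reaction. 20.1 kcal/mol less 2.0 kcal/mol leaves 18.1 kcal/mol; computed: 18.0 kcal/mol; the gap, 0.1 kcal/mol, lies inside the margin. B3LYP-D3(BJ)/def2-SVP puts this step's electronic barrier too low: on the same geometries ωB97M-V/def2-TZVP gives 35.1 kcal/mol.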